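How much does the barrier to this ring closure depend on the group sitting on the very carbon that gains the new bond? Start with the 2-chlorophenyl member, drawn here with labels on the reacting atoms: `CC(C)/[N:5]=[C:4](\C)[N-:8][N+:3]#[C:1]c1ccccc1Cl>>CC(C)[n:5]1[c:4](C)[n:8][n:3][c:1]1-c1ccccc1Cl`. In the open chain, C1 is triply bonded to N3, N3 carries a positive formal charge, N8 a negative one, and C4 is double bonded to N5. As drawn, one bond forms: C1-N5 closes the ring. The product holds a ring of five atoms, three nitrogens and two carbons.

The partner in the comparison is the cyclobutyl member, `C/[C:4](=[N:5]\C(C)C)[N-:8][N+:3]#[C:1]C1CCC1`. It is the same chain with a cyclobutyl group in place of the 2-chlorophenyl group on C1. Everything else in the two chains is identical. The change therefore sits directly on a reacting atom, and a careful reader has to ask several things in turn. Does the barrier respond to this exchange at all, and in which direction? Does the new bond stand at a different stage at the two saddle points? Does the end of the step move as well?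

The barrier comes first, and it needs a convention. Unless the sentence names something else, read every energy as electronic energy at ωB97M-V/def2-TZVP on geometries from B3LYP-D3(BJ)/def2-SVP in the gas phase and every barrier as measured from the reactant at its lowest located minimum. For the ring closure itself, going from the 2-chlorophenyl member to the cyclobutyl member lowers the barrier in electronic energy above the reactant at its lowest located minimum at ωB97M-V/def2-TZVP//B3LYP-D3(BJ)/def2-SVP in the gas phase by 2.5 kcal/mol, from 4.1 kcal/mol to 1.6 kcal/mol.

A barrier is a single number, and it says nothing yet about the structure at the top. What has to be known next is how each saddle point looks along the reacting bond. By bond order is meant the Wiberg bond order in the IAO basis, at B3LYP-D3(BJ)/def2-SVP. The bond to ask about is C1-N5, the one that forms on the carbon carrying the varied group. How far has it come in each member? Set side by side, the share of its change in bond order that C1-N5 has made at the transition state of the 2-chlorophenyl member, 13%, and that at the transition state of the cyclobutyl member, 10%, are about the same. And where on the path do the two saddle points lie? In the calculation, the transition state is early in both members.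

Now the far end of the path, the product measured against the reactant. For the step as a whole, the reaction energy in electronic energy between the reactant and the product, each at its lowest located minimum at ωB97M-V/def2-TZVP//B3LYP-D3(BJ)/def2-SVP in the gas phase for the 2-chlorophenyl member, -62.5 kcal/mol, and that for the cyclobutyl member, -61.9 kcal/mol, are about the same.

The last thing to check is how far the effect on the barrier hangs on the method behind the energies. The barrier in electronic energy above the reactant at its lowest located minimum at B3LYP-D3(BJ)/def2-SVP in the gas phase for the 2-chlorophenyl member, 5.0 kcal/mol, is higher than that for the cyclobutyl member, 3.0 kcal/mol.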